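How high is the barrier for `C1CC1[C:2]([CH:5]=[CH2:7])=[CH2:6].CO/[CH:1]=[CH:8]/C#N>>CO[C@@H:1]1[CH2:7][CH:5]=[C:2](C2CC2)[CH2:6][C@H:8]1C#N`, and what does its transition state look like?

On seeing the structures, the forecaster thought that the methoxy group on C1 would donate into the C1-C8 double bond and that the cyano group on C8 would withdraw from it. It reasoned that C1 would carry a partial positive charge and C8 a partial negative one.

Let us read the drawing together before we go on, one atom at a time. C1 and C8 share a double bond in the alkene, which carries the methoxy group on C1 and the cyano group on C8. The other molecule is a chain of four carbons, C7, C5, C2 and C6, with a cyclopropyl group on C2. Two new bonds form, C7-C1 and C6-C8. C1-C8 drops to a single bond, C7-C5 and C2-C6 each drop to a single bond, and C5-C2 rises to a double bond. The product holds a six-membered ring. The step drawn here, read from left to right, is a Diels-Alder reaction. Partner A is `[CH2:7]=[CH:5][C:2](=[CH2:6])C1CC1`, which bears C2, C5, C6 and C7, and partner B is `CO/[CH:1]=[CH:8]/C#N`, which bears C1 and C8.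

Now back to the forecast. The forecaster reasoned that partner A would bond at C1 through C7. It expected the cyclopropyl group on C2 to enrich C6 somewhat. It judged that the polarisation of partner B would be the stronger effect. The forecaster expected C7-C1 to be clearly the shorter bond at the transition state and expected C6-C8 to stay well behind it. For the height, the forecaster reasoned that the methoxy group would partly cancel the activation by the cyano group. The forecaster concluded that a partly made C7-C1 and a long C6-C8 would add up to a central transition state.

Now we can turn to the calculation, and we take the geometry to begin with. Along the path the bonds change in one stage. The saddle point carries a single imaginary frequency of 539i cm-1. The optimised structure has C7-C1 at 2.13 Å at the transition state. The forecast of 2.15 Å for C7-C1 is 0.02 Å longer than the calculated value and counts as a hit. The other new bond comes in with C6-C8 at 2.30 Å. The forecast of 2.50 Å for C6-C8 is 0.20 Å longer than the calculated value. For comparison, the finished ring has C7-C1 at 1.55 Å at the product end of the path and C6-C8 at 1.55 Å.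

Lengths are one measure, and bond orders are another. By bond order is meant the Wiberg bond order in the IAO basis, by charge the IAO charge, at B3LYP-D3(BJ)/def2-SVP. The saddle point shows a bond order of 0.42 for C7-C1 at the transition state and a bond order of 0.35 for C6-C8. The bonds drawn double in the reactants stand there at a bond order of 1.45 for C7-C5, a bond order of 1.46 for C2-C6 and a bond order of 1.32 for C1-C8. C7-C1 stands at 42% of its change in bond order, and C6-C8 stands at 36% of its change in bond order. On average the two forming bonds stand at 39% of their change in bond order. The blind forecast that the transition state would be central does not hold: the transition state is early.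

Which orbital pair stands closer in energy? The gap from the HOMO of partner B to the LUMO of partner A at B3LYP-D3(BJ)/def2-SVP, 6.2 eV, is larger than the gap from the HOMO of partner A to the LUMO of partner B at B3LYP-D3(BJ)/def2-SVP, 5.4 eV.

That leaves the energies, so we settle first how they are counted. Here, energies are given in electronic energy at ωB97M-V/def2-TZVP//B3LYP-D3(BJ)/def2-SVP in the gas phase and a barrier is counted from the separated molecules, unless something else is named. What does it cost to bend the two partners into their saddle-point shapes? The electronic distortion energy of partner B at B3LYP-D3(BJ)/def2-SVP in the gas phase, 14.2 kcal/mol, is smaller than that of partner A, 22.7 kcal/mol. Against that stands an electronic interaction energy of -17.9 kcal/mol between the two distorted partners at the transition state at B3LYP-D3(BJ)/def2-SVP in the gas phase. Over the whole step the calculation has a reaction energy of -42.3 kcal/mol in electronic energy between the separate, relaxed molecules of the two sides at ωB97M-V/def2-TZVP//B3LYP-D3(BJ)/def2-SVP in the gas phase.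

How high, then, is the climb? The barrier in electronic energy above the separated molecules in the gas phase, always with the saddle point and the minima on both sides as optimised at B3LYP-D3(BJ)/def2-SVP, comes to 19.1 kcal/mol at B3LYP-D3(BJ)/def2-SVP, 24.2 kcal/mol at M06-2X/def2-TZVP, 17.1 kcal/mol at PBE0-D3(BJ)/def2-SVP, 19.5 kcal/mol at PBE0-D3(BJ)/def2-TZVP and 25.3 kcal/mol at ωB97M-V/def2-TZVP. The blind forecast of 25.0 kcal/mol for the barrier in electronic energy above the separated molecules at ωB97M-V/def2-TZVP//B3LYP-D3(BJ)/def2-SVP in the gas phase lies 0.3 kcal/mol under the calculated value and counts as a hit.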